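Bonds form and break at the metal in this step: `[Pd:3](<-[P:4](C(C)(C)C)(C(C)(C)C)c1ccccc1-c1ccccc1)([Cl:6])[C@@H:2](C(OC)=O)[CH2:1]c1cc(ccc1OC(C)C)-c1sc(N2CCNCC2)nn1>>[PdH:3]<-1(<-[P:4](C(C)(C)C)(C(C)(C)C)c2c(-c3ccccc3)cccc2)(<-[CH:1](c2c(OC(C)C)ccc(c2)-c2sc(N3CCNCC3)nn2)=[CH:2]1C(OC)=O)[Cl:6]`. In the drawing Pd3-H1 forms while C1-H1 breaks; C1 joins Pd3 as part of the bound alkene. The step is the loss of a beta hydrogen from a palladium alkyl to the metal. Arrows mark ligand atoms that lend electrons to the metal, and neighbouring carbons with arrows are held side-on as one unit. The energies and structures were obtained with a neural network potential named OrbMol v2. C2 carries a methyl ester, and C1 carries an aryl ring with an isopropoxy group beside the point of attachment and a thiadiazole ring bearing a piperazine. The ligands of Pd3 at the start include a biphenylyl di-tert-butylphosphine and chloride. It is not drawn, but at the start H1 and C1 are already held by Pd3, an agostic contact. The bound alkene ends with its two groups on one side of the double bond. On Pd3, C2 lies opposite P4 at the start and the former H1 opposite Cl6 at the end; rearranged forms were left out.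

Given the kind of step, the drawing and a short note on the start, and no number, the forecaster took the metal for an electron-poor alkyl held by a strong agostic contact from C1-H1. The forecaster reasoned that the large phosphine kept anything else away, that H1 already filled the open site, and that H1 had only to slide onto Pd3 while C1 moved in side-on, which pointed to a small barrier. The ester on C2 seemed to raise that barrier a little, for it made the bond from C2 to Pd3 strong and left an electron-poor alkene that gave the metal little support. The forecaster also counted against the step a crowded, fairly unstable product, with the hydride beside the phosphine and roughly opposite the chloride. The aryl ring on C1 was taken to lower the barrier a little by helping with positive charge developing there, while the ortho isopropoxy group was given only a minor part. The saddle point was pictured as late, with H1 nearly at its final distance from Pd3 and the bond from C1 to H1 clearly broken yet keeping some residual contact.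

OrbMol v2 aims to copy ωB97M-V/def2-TZVPD; a small network trained at this level on like steps corrected its electronic energies. The electronic energies hold no zero-point energy, and a hydrogen moves in this step. Barriers start from the starting form, in gas-phase electronic energy. The step takes a climb of 2.2 kcal/mol to the saddle point. The path began from a single starting conformer. The end minus the start comes to -0.4 kcal/mol, and the two count as level. In one direction, forward or back, the barrier is near the error of the method. The forecast of 7.0 kcal/mol for the barrier came out 4.8 kcal/mol too high.

The geometry follows the migrating hydrogen first and the rest of the metal's surroundings afterwards. C1-H1 goes from 1.23 Å before the step to 1.66 Å in the transition state. The guess of 1.50 Å for C1-H1 at the transition state ended up 0.16 Å too short. Pd3-H1 moves from 1.54 Å at the transition state to 1.52 Å after the step. For Pd3-H1 in the transition state the forecast stood at 1.60 Å, 0.06 Å too long. Pd3-C1 moves from 2.31 Å before the step to 2.29 Å in the transition structure. Pd3-C2 moves from 2.05 Å through 2.16 Å in the transition state to 2.31 Å. At the transition state C2-C1 stands at 1.41 Å; it is 1.48 Å before the step and 1.37 Å after the step. Before the step Pd3-P4 is 2.38 Å, at the transition state 2.32 Å, after the step 2.27 Å. Before the step Pd3-Cl6 is 2.35 Å, at the saddle point 2.40 Å, after the step 2.42 Å.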